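`C[C@@:1]1(c2cccnc2)[CH2:2][C:4](=O)[O:5]1`

Two groups that play no part in the ring sit on C1, a methyl group and a pyridine ring, and the ring oxygen O5 and the methylene carbon C2 complete its set of four different substituents, which makes C1 a stereocentre. The pyridine is attached through a ring carbon that has one further ring carbon between it and the ring nitrogen, and that nitrogen carries no substituent. Next door, C2 holds two hydrogens beside its two ring neighbours, C1 and C4. C4 is the carbonyl carbon: it carries a doubly bonded oxygen outside the ring and is singly bonded to O5.

The molecule, `C[C@@]1(c2cccnc2)CC(=O)O1`, is built on a four-membered ring of three carbons and one oxygen. With labels on the atoms that take part, it reads `C[C@@:1]1(c2cccnc2)[CH2:2][C:4](=O)[O:5]1`.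

The whole change, as drawn, is `C[C@@:1]1(c2cccnc2)[CH2:2][C:4](=O)[O:5]1>>C[C:1](c1cccnc1)=[CH2:2].O=[C:4]=[O:5]`. The ring comes apart into two molecules, with no outside atom entering and no hydrogen moving. C2-C4 breaks and C1-O5 breaks in the same step, while C2-C1 rises to a double bond and O5-C4 rises to a double bond.

Of the four ring atoms, C1 and C2 leave in the alkene and C4 and O5 leave in the carbon dioxide, `O=[C:4]=[O:5]`, where C4 stands at the centre between O5 and the old carbonyl oxygen. The alkene is `C=C(C)c1cccnc1`, or with labels `C[C:1](c1cccnc1)=[CH2:2]`. The methyl group and the pyridine ring both stay on C1, which is now one end of the alkene and no longer a stereocentre. C2 is the other end, a terminal methylene that keeps its two hydrogens. The pyridine ring itself comes through unchanged, attached through the same ring carbon, and now sits directly on an alkene carbon.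

This reaction's class has a card, which rests on 30 reactions of our own computing; each is, as drawn, a loss of carbon dioxide from a beta-lactone ([2+2] cycloreversion to an alkene), and has a path that joins its two ends; all of them start from a 4,4-disubstituted beta-lactone, and vary in the group on the ring carbon of the beta-lactone that bears the ring oxygen and a methyl group. A barrier counts from the minimum at the reactant end of the path; all energies are electronic, at ωB97M-V/def2-TZVP//B3LYP-D3(BJ)/def2-SVP in the gas phase. Eight of ten barriers of the card lie between 36.6 kcal/mol and 41.0 kcal/mol; the median is 38.9 kcal/mol. Tried on its own members, each left out in turn, the median of the others misses the calculated barrier by 1.5 kcal/mol on the mean; 70% of these estimates lie within two kcal/mol. Left out in its turn, this reaction is given 38.9 kcal/mol. The calculation gives a barrier of 37.5 kcal/mol. That lies inside the span of the card's middle eight tenths. The estimate came out 1.4 kcal/mol too high, a miss about as large as the card's mean error of 1.5 kcal/mol. At the saddle point, C2-C4 measures 1.69 Å to 1.76 Å in eight of ten of the card's reactions, 1.73 Å by the card's estimate and 1.70 Å in the calculation; C1-O5 measures 2.18 Å to 2.29 Å in eight of ten of the card's reactions, 2.23 Å by the card's estimate and 2.27 Å in the calculation. As judged by how far its bonds have changed, the saddle point is central.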